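Let us start with what the drawing shows. One partner is `[CH:5]#[N+:3][O-:4]`, three atoms in a row: C5, which carries a hydrogen, then N3 with a formal positive charge, then O4 with a formal negative charge. The other partner is `CC(=O)O[C:6]1=[CH:8]CCCC1`, a six-membered carbon ring with one double bond, C6-C8. What sits on these two carbons? C6 carries the oxygen of an acetate group and no hydrogen; C8 carries one hydrogen. Each of them is also joined to a methylene group of the ring.

Now look at the product, `CC(=O)O[C@:6]12CCCC[C@H:8]1[O:4][N:3]=[CH:5]2`. The bond C5-C6 forms and the bond O4-C8 forms. In the drawing C5-N3 drops to a double bond and C6-C8 drops to a single bond. The atoms C5, N3, O4, C8 and C6 close a new ring, fused to the carbon ring along C6-C8, and C6 still holds its acetate group. At the transition state the reacting atoms form a ring of five atoms.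

What is open, then? How high is the climb? Where on the path does the transition state lie? How far has each of the two new bonds come at a given point? And does the path run through one stage or through several?

Two conventions are needed for the walk along the path. For the bonds, bond orders are Wiberg bond orders in the IAO basis and charges are IAO charges. For the energies, what follows is electronic energy at B3LYP-D3(BJ)/def2-SVP in the gas phase wherever nothing else is named, with each barrier counted from the complex of the two partners.

Now we walk from the reactant end. Keep your eye on the two gaps, the one from C5 to C6 and the one from O4 to C8, and on the energy beside them. In the calculation, 24% into the stretch of the path in which the bonds change, the electronic energy at B3LYP-D3(BJ)/def2-SVP in the gas phase stands at 22.8 kcal/mol above the complex of the two partners; C5-C6 is 2.26 Å long (bond order 0.23), O4-C8 is 2.39 Å long (0.17).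

Where is the top? On this path the transition state comes at 31% of the stretch of the path in which the bonds change. How is that position to be judged? Judged by how far the bond changes have come, the transition state is early. How high is it? The saddle point stands for a barrier in electronic energy above the complex of the two partners at B3LYP-D3(BJ)/def2-SVP in the gas phase that comes to 23.4 kcal/mol. A second energy on the same geometry yields a barrier in electronic energy above the complex of the two partners at ωB97M-V/def2-TZVP//B3LYP-D3(BJ)/def2-SVP in the gas phase that comes to 26.1 kcal/mol.

Next, ask of each new bond where on the path it reaches the middle of its change. For the carbon-carbon bond, C5-C6 is half changed at 41% of the stretch of the path in which the bonds change. For the bond from oxygen, O4-C8 is half changed at 52% of that stretch.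

Is there a resting place anywhere between the two ends? The computed answer is that the path has a single stage.

Now go on toward the product end and look at the same two distances, their bond orders and the energy once again. There, 73% into the stretch of the path in which the bonds change, the electronic energy at B3LYP-D3(BJ)/def2-SVP in the gas phase stands at 1.6 kcal/mol below the complex of the two partners; C5-C6 is 1.63 Å long (bond order 0.89), O4-C8 is 1.99 Å long (0.64).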